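In the bicyclic lactone `O=C[C@H]1[C@H](c2ccccc2)[C@H:6]2[CH:1]=[CH:5][C@@H:2]1[O:7][C:8]2=O`, a formyl group stands on the ring carbon next to C2 and a phenyl group stands on the ring carbon next to C6, and these two substituted carbons are bonded to each other. The step as drawn is `O=C[C@H]1[C@H](c2ccccc2)[C@@H:6]2[C:8](=O)[O:7][C@H:2]1[CH:5]=[CH:1]2>>O=[C:8]=[O:7].O=C[C@H]1[C@H](c2ccccc2)[CH:6]=[CH:1][CH:5]=[CH:2]1`. As drawn, from left to right, this step is a retro-Diels-Alder loss of carbon dioxide from the bicyclic adduct of a 2-pyrone and an alkene.

C2 and C6 are the two bridgehead carbons of the bicycle, and each carries one hydrogen. Three bridges join them. In the ester bridge, C6 is bonded to the carbonyl carbon C8, C8 to the ring oxygen O7, and O7 to C2. In the alkene bridge, C6 is bonded to C1, C1 to C5, and C5 to C2, and C1 and C5 each carry one hydrogen. The third bridge is the saturated one, made of the two unlabelled carbons that hold the phenyl and formyl groups. Any two of these bridges, with the bridgeheads, make a six-membered ring, and the molecule holds three such rings.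

The surroundings of the two bridgeheads differ. C2 carries the ring oxygen O7, the alkene carbon C5 and the carbon that bears the formyl group. C6 carries the carbonyl carbon C8, the alkene carbon C1 and the carbon that bears the phenyl group. The formyl and phenyl groups stand one bond away from the bridgeheads, on neighbouring atoms of the saturated bridge.

Two bonds break in this step, both in the ester bridge. C6-C8 breaks, and C2-O7 breaks. The atoms C8 and O7 leave as one molecule, with the carbonyl oxygen still on C8, and in that molecule O7-C8 rises to a double bond. In the ring that stays, C6-C1 rises to a double bond, C5-C2 rises to a double bond, and C1-C5 drops to a single bond. That ring is the six-membered carbocycle of the cyclohexadiene `O=C[C@@H]1[CH:2]=[CH:5][CH:1]=[CH:6][C@H]1c1ccccc1`, in which C6, C1, C5 and C2 make up the diene chain. As drawn, the formyl group, the phenyl group and the two saturated ring carbons carry through the step with their bonds unchanged. The carbon with the formyl group stays bonded to C2, and the carbon with the phenyl group stays bonded to C6.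

How far a bond has come means the share that it has made of its change in Wiberg bond order between the path's two ends; energies are electronic, at B3LYP-D3(BJ)/def2-SVP, in the gas phase, counted from the minimum at the reactant end of the path. The step has a barrier of 32.4 kcal/mol and a reaction energy of -9.3 kcal/mol. The saddle point in numbers: C6-C8 1.77 Å (bond order 0.61) and C2-O7 2.19 Å (bond order 0.27). On the mean the two breaking bonds have come 53% of their way at the saddle point; the 246 steps of its class computed alike show a median of 54%, eight of ten between 53% and 55%: this step lies at the lower edge of that span, within a point of its end. Of these steps the half with a reaction energy of -9.5 kcal/mol or under has its saddle points at a median of 54%, the other half at 54%: within a point of each other: in this class the two halves do not part; this step is of the less downhill half. Three classes computed alike, in the order of their median reaction energies, each with that median and with the median of how far the bonds have come at its saddle points: 156 steps of the kind a reduction of a carbonyl group by a borane (hydride from boron to carbon): -41.2 kcal/mol, 31%; this step's own class, 246 steps: -9.5 kcal/mol, 54%; 328 steps of the kind a loss of dinitrogen from a 2,5-disubstituted tetrazole to a nitrile imine: +20.2 kcal/mol, 68%. In 0 of every 100 steps of this step's class the bond that stands in C6-C8's place is further along at the saddle point than the one in C2-O7's, in 100 the other way round; in 0 the two are level or no call can be made; in this step C2-O7 is the further along. A next step of this step's class has one point to allow for around the class's median: eight of ten or more of its steps keep within that. This step's barrier is better taken from ωB97M-V/def2-TZVP, which on the same geometries gives 39.5 kcal/mol.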